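We begin with a benzimidazole and a thiophene, joined through an amide: molecule A, `NCCCn1c2ccccc2n[c:5]1[NH:2][C:4](c1cccs1)=[O:1]`. The benzimidazole carbon C5 is bonded to N2, which carries H2, and C4 bears O1 and the thiophene; an aminopropyl chain hangs from the ring nitrogen beside C5. The neural network potential OrbMol v2 provided both geometries and energies. Our next drawing starts from a benzene ring with methoxy and methyl groups: molecule B, `Cc1ccc([O:6]C)[c:10]([NH:11][C:7](C(N/N=C/c2ccc(OCC(N)=O)cc2)=[O:8])=[O:9])c1`. Here C10 is bonded to N11, which carries H11, and the methoxy oxygen O6 sits on the ring carbon next to C10. C7 bears O9 and is bonded to a neighbouring carbonyl carbon bearing O8, and from that carbon a hydrazone chain runs out to a further benzene ring with an ether and a primary amide at its far end. Our last drawing links a methoxybenzene ring through a methylene bridge to a thiazole: molecule C, `COc1cccc(Cc2cn[c:17]([NH:15][C:13]([c:16]3c(C)cc[o:14]3)=[O:19])s2)c1`. The thiazole carbon C17 is bonded to N15, which carries H15, while C13 bears O19 and the furan carbon C16; the ring oxygen O14 is bonded to C16, and a methyl group sits on the furan carbon on the far side of C16. Each shows a rotation about the bond from carbon to nitrogen in an N-aryl amide. How do the barriers of these molecules rank?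

We walk through the thiophene amide first. C5 and H2 of molecule A trade places: C5 is on the side of O1 in the first minimum, H2 in the second minimum. C4-N2 of molecule A is 1.38 Å in the first minimum, 1.46 Å in the transition structure and 1.40 Å in the second minimum. A turn about C5-N2 of molecule A comes with the motion.

Now we move to the methoxybenzene amide, where H11 has oxygens on both flanks. The side of O9 of molecule B is held by C10 in the first minimum and by H11 in the second minimum. At the transition state C7-N11 of molecule B comes to 1.43 Å; it is 1.34 Å in the first minimum and 1.35 Å in the second minimum. At the transition state H11···O6 of molecule B comes to 3.7 Å; it is 2.2 Å in the first minimum and 3.4 Å in the second minimum. The distance H11···O8 of molecule B reads 3.4 Å at the transition state, against 2.2 Å in the first minimum and 3.8 Å in the second minimum. The group joined through C10-N11 of molecule B turns as well.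

Then we take the thiazole amide with its furan. C17 and H15 of molecule C trade places: C17 is on the side of O19 in the first minimum, H15 in the second minimum. C13-N15 of molecule C is 1.37 Å in the first minimum, 1.44 Å in the transition structure and 1.38 Å in the second minimum. The distance H15···O14 of molecule C moves from 2.2 Å through 3.3 Å at the saddle point to 3.8 Å. C17-N15 of molecule C turns as well on the way. A turn about C13-C16 of molecule C comes with the motion.

We turn to the energies and write them in a fresh column. The measure is gas-phase electronic energy, from the starting minimum. Our column opens with a saddle point 12.9 kcal/mol above the start for molecule A and a climb of 18.2 kcal/mol to the saddle point for molecule C. Beneath them we add a barrier of 24.1 kcal/mol for molecule B. One starting conformer of each molecule was followed. The second minimum of molecule A sits 4.1 kcal/mol above the first. A single saddle point was computed for each molecule, and others may exist. The step of molecule C ends 6.7 kcal/mol above its start. The end of molecule B lies 7.8 kcal/mol above the start. From the lowest barrier to the highest the order is molecule A, molecule C, molecule B. We write that sequence across the top of the board. OrbMol v2 was fitted to ωB97M-V/def2-TZVPD. We look back at the drawings: a benzimidazole, a methoxybenzene and a thiazole on the nitrogen, and a thiophene, a carbonyl and a methylfuran on the carbon. These are different molecules, so a gap in barrier need not come from the axis alone.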